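The structures differ at one position. In the bromo member the diene `Br[C:8]([CH:2]=[CH2:3])=[CH2:7]` carries a bromine on C8, and in the cyclopropyl member the diene `C1CC1[C:8]([CH:2]=[CH2:3])=[CH2:7]` carries a cyclopropyl ring on that same atom. The partner in both is the aldehyde `FC[CH:6]=[O:1]`, with a fluoromethyl group next to its carbonyl carbon C6. Drawn out, the bromo reaction is `Br[C:8]([CH:2]=[CH2:3])=[CH2:7].FC[CH:6]=[O:1]>>FC[C@@H:6]1[CH2:7][C:8](Br)=[CH:2][CH2:3][O:1]1`. Two bonds form, C7-C6 and C3-O1, and a ring of six atoms closes, as in `FC[C@@H:6]1[CH2:7][C:8](Br)=[CH:2][CH2:3][O:1]1`. C6-O1, C7-C8 and C2-C3 each drop to a single bond, while C8-C2 rises to a double bond. Neither varied group stands on an atom of a forming bond. C8 forms no new bond of its own, and it stands next to C7, one of the two diene termini.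

The forecaster reasoned that the fluoromethyl group would pull density from the carbonyl, so that electron density would flow out of the diene into it. The forecaster pictured positive charge building on the allylic part of the diene, centred on C8. It thought that a cyclopropyl group would stabilise this charge through its bent ring bonds and would raise the highest occupied orbital of the diene. The forecaster judged that bromine would withdraw inductively and that its weak lone-pair donation would fail to compensate. The forecaster expected the cyclopropyl member to have the lower barrier on electronic grounds, and it guessed a figure for the gap.

Unless something else is named, an energy here is an electronic energy at ωB97M-V/def2-TZVP on geometries from B3LYP-D3(BJ)/def2-SVP in the gas phase and a barrier is counted from the separated molecules. On the direction of the effect, the blind forecast that the cyclopropyl member would have the lower barrier holds: the barrier in electronic energy above the separated molecules at ωB97M-V/def2-TZVP//B3LYP-D3(BJ)/def2-SVP in the gas phase for the bromo member, 21.3 kcal/mol, is higher than that for the cyclopropyl member, 18.9 kcal/mol. The blind forecast of 3.0 kcal/mol for the gap by which the cyclopropyl member would lie below the other, both barriers taken in electronic energy above the separated molecules at ωB97M-V/def2-TZVP//B3LYP-D3(BJ)/def2-SVP in the gas phase, came out 0.6 kcal/mol too large, which counts as a hit. In the calculation, the barrier in electronic energy above the separated molecules at ωB97M-V/def2-TZVP//B3LYP-D3(BJ)/def2-SVP in the gas phase of the cyclopropyl member lies 2.4 kcal/mol below that of the bromo member.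

The varied group stands next to C7. The bond to ask about next is therefore the one at that terminus, C7-C6, and then C3-O1 at the other end of the diene. By bond order is meant the Wiberg bond order in the IAO basis, at B3LYP-D3(BJ)/def2-SVP. The two members are about the same in the mean share of their change in bond order that the two forming bonds have made, the share of its change in bond order that C7-C6 has made and the share of its change in bond order that C3-O1 has made, all at the transition state. Within the cyclopropyl member's own transition state, at the transition state of the cyclopropyl member, C7-C6 is further along than C3-O1. How evenly the two forming bonds change is a separate question, and here the synchronicity at the transition state of the cyclopropyl member, 0.74, is smaller than that at the transition state of the bromo member, 0.83.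

For the end of the path, the reaction energy in electronic energy between the separate, relaxed molecules of the two sides at ωB97M-V/def2-TZVP//B3LYP-D3(BJ)/def2-SVP in the gas phase for the bromo member, -31.0 kcal/mol, and that for the cyclopropyl member, -30.8 kcal/mol, are about the same. For the reader who wishes to see how far the gap hangs on the method, the barrier in electronic energy above the separated molecules at B3LYP-D3(BJ)/def2-SVP in the gas phase for the cyclopropyl member, 12.6 kcal/mol, is lower than that for the bromo member, 15.1 kcal/mol.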